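`C/[N:3]=[N+:4](\C)[N-:1]C(=O)CC#N.C[C:5]#[CH:7]>>C[N:3]1[N:4](C)[N:1](C(=O)CC#N)[CH:7]=[C:5]1C`

`C/[N:3]=[N+:4](\C)[N-:1]C(=O)CC#N.Br[C:5]#[CH:7]>>C[N:3]1[N:4](C)[N:1](C(=O)CC#N)[CH:7]=[C:5]1Br`

One class holds both reactions shown: taken from left to right as drawn, either one is a 1,3-dipolar cycloaddition of an azimine to an alkyne.

The single change between the two structures is the group on C5: a methyl group in the methyl member, a bromine atom in the bromo member. On the left-hand side of each reaction stand two separate molecules. One is the azimine, an open chain of N3, N4 and N1. It has a methyl group on N3, a methyl group and a formal positive charge on N4, and a formal negative charge and a cyanoacetyl group on N1, with a double bond drawn between N3 and N4. The other is the alkyne, with C5 triple-bonded to C7 and a hydrogen on C7. On the right-hand side stands one uncharged molecule containing a five-membered ring of N3, N4, N1, C7 and C5. Two bonds are new in both members: N3-C5 and N1-C7. N3-N4 drops to a single bond, and C5-C7 is drawn there as a double bond. No link between two atoms is gone. The varied group stands directly on C5, an atom whose bonds change, on both sides: on the alkyne carbon at the left, and on the ring carbon joined to N3 at the right.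

For both members the reaction energy is taken between the separate, relaxed molecules of the two sides, right-hand side less left-hand side; a difference of 1.0 kcal/mol or less is too close to call; above that, the lower reaction energy is the more negative or less positive one; structures are not part of the comparison: reactants and products are those optimised at B3LYP-D3(BJ)/def2-SVP for both levels; the reaction energies compared are electronic ones, for the gas phase.

The reaction energies at B3LYP-D3(BJ)/def2-SVP are -62.0 kcal/mol (the methyl member) and -66.4 kcal/mol (the bromo member); the difference comes to 4.4 kcal/mol, and the lower value belongs to the bromo member.

Taken at B3LYP-D3(BJ)/def2-TZVP, the reaction energy is -53.5 kcal/mol in the methyl member's case and -58.3 kcal/mol in the bromo member's; the two differ by 4.8 kcal/mol, with the bromo member the lower.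

Run the bromo member's reaction forwards and the methyl member's backwards, on paper: the energy of that exchange is the bromo member's reaction energy less the methyl member's.

The methyl member's reaction energy shifts by +8.5 kcal/mol between B3LYP-D3(BJ)/def2-SVP and B3LYP-D3(BJ)/def2-TZVP; the bromo member's shifts by +8.1 kcal/mol; that takes the difference from -4.4 kcal/mol to -4.8 kcal/mol: a change of 0.4 kcal/mol.

Within the class (570 counted pairs from 377 reactions), the median sizes are 9.5 kcal/mol for the shift of a reaction energy and 1.1 kcal/mol for the change of a difference; in eight pairs out of ten the change stays at 1.8 kcal/mol or less; of 447 pairs with a lower member at B3LYP-D3(BJ)/def2-SVP, that member is still the lower at B3LYP-D3(BJ)/def2-TZVP in 411, the other one in none, and the call is too close in 36; this pair was itself counted.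

For a pair of the class that was not counted, carry the difference at B3LYP-D3(BJ)/def2-SVP over unchanged; eight times out of ten the difference at B3LYP-D3(BJ)/def2-TZVP lies within 1.8 kcal/mol of that; the ranking is kept in 411 of 447 ranked pairs; for a single reaction energy the median shift is 9.5 kcal/mol, two times the difference's 1.1 kcal/mol or more; the accuracy of either level is not what these counts test.

This pair's own difference changes by 0.4 kcal/mol between the two settings, within the rule's 1.8 kcal/mol; the ranking is the same both times: the bromo member lies lower at B3LYP-D3(BJ)/def2-SVP and at B3LYP-D3(BJ)/def2-TZVP.

How often such an estimate holds was counted on some computed cases of the class; for further cases it may hold less often.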